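`N#CC[C:5]#[N+:3][S-:9].C[C:1](C)=[CH:2]c1ncco1`

Notes to self, starting at the reacting atoms. C5 carries a methylene group, and the other neighbour of that methylene carbon is a cyano group. C1 bears two methyl groups and no hydrogen. C2 bears one hydrogen and an oxazole ring, attached through the ring carbon that lies between the ring oxygen and the ring nitrogen. The whole step as drawn: `N#CC[C:5]#[N+:3][S-:9].C[C:1](C)=[CH:2]c1ncco1>>C[C:1]1(C)[S:9][N:3]=[C:5](CC#N)[C@H:2]1c1ncco1`.

The step drawn here, read from left to right, is a 1,3-dipolar cycloaddition of a nitrile sulfide to an alkene.

Left side, two molecules. The nitrile sulfide is an open chain of C5, N3 and S9, with C5-N3 drawn as a triple bond, a formal positive charge on N3 and a formal negative charge on S9. The other molecule is the alkene, with C1-C2 as its double bond. Right side, one molecule, with no formal charges drawn. It contains a new five-membered ring with sulfur and nitrogen as direct neighbours.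

New on the product side: C5-C2 forms, and S9-C1 forms. C2-C1 drops to a single bond. C5-N3 is drawn as a double bond on the product side, and it is the one multiple bond left in the new ring. Sulfur ends up on the carbon with the two methyl groups, while C5 ends up on the carbon with the oxazole ring. C2 now has four different neighbours (hydrogen, the oxazole ring, C1 and C5), and the product is drawn with a defined configuration at that centre.

A reaction energy is the difference between the separate, relaxed molecules of the two sides; one set of geometries, optimised at B3LYP-D3(BJ)/def2-SVP, serves both levels; the comparison is of electronic energies in the gas phase.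

From B3LYP-D3(BJ)/def2-SVP to ωB97M-V/def2-TZVP this step's reaction energy goes from -46.8 kcal/mol to -56.6 kcal/mol; the shift is -9.8 kcal/mol.

Among the 792 steps counted for this class, the shift has its median at -7.6 kcal/mol; -9.4 kcal/mol to -6.3 kcal/mol holds eight of ten; among those counted, this step lies under that span.

Given a further step of the class, the estimate of the reaction energy at ωB97M-V/def2-TZVP is the value at B3LYP-D3(BJ)/def2-SVP less 7.6 kcal/mol, with a margin of 1.8 kcal/mol, that span's farthest reach from its median; it is the shift's spread that the margin measures: how near either level comes to the true value is another matter.

This step by the rule: -46.8 kcal/mol less 7.6 kcal/mol comes to -54.4 kcal/mol; at ωB97M-V/def2-TZVP the calculation gives -56.6 kcal/mol; 2.2 kcal/mol apart, outside the margin.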